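The groups around the reacting atoms can be read off the reaction as drawn: `Br[C:9]#[N+:5][O-:2].COC(=O)[CH:7]=[C:1](C)C>>COC(=O)[C@@H:7]1[C:9](Br)=[N:5][O:2][C:1]1(C)C`. On the left, C9 carries bromine and is triply bonded to N5. N5 bears the formal positive charge and is bonded to O2, which bears the formal negative charge. In the other molecule, C7 carries a hydrogen and the ester group, while C1, at the other end of the double bond, carries two methyl groups.

What has to change between the two sides? Two bonds form, C9-C7 and O2-C1, while C7-C1 drops to a single bond and C9-N5 drops to a double bond. The product as drawn has a ring of five atoms: C7, C9, N5, O2 and C1, with bromine on C9 and both methyl groups on C1.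

The step drawn here, read from left to right, is a 1,3-dipolar cycloaddition of a nitrile oxide to an alkene.

Where does the saddle point come from? It was optimised at B3LYP-D3(BJ)/def2-SVP in gas phase, as were the minima on both sides, and every other level here is a single point on those geometries. At the saddle point the reacting atoms form a ring of five atoms. The arrangement is s-cis: the non-reacting carbonyl group on C7 has its oxygen on the same side of its bond to C7 as the double bond C7-C1.

How high is the barrier, what reaction energy goes with it, and how far do these numbers differ from level to level? Unless something else is named, an energy here is an electronic energy at B3LYP-D3(BJ)/def2-SVP in the gas phase and a barrier is counted from the separated molecules. The calculation finds a 4.6 kcal/mol barrier at B3LYP-D3(BJ)/def2-SVP in the gas phase, in electronic energy, above the separated molecules. Between the two sides of the step stands a reaction energy of -48.1 kcal/mol at B3LYP-D3(BJ)/def2-SVP in the gas phase, in electronic energy, between the separate, relaxed molecules of the two sides.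

What does B3LYP/6-31G(d) give on those geometries? This single point yields an 11.3 kcal/mol barrier at B3LYP/6-31G(d)//B3LYP-D3(BJ)/def2-SVP in the gas phase, in electronic energy, above the separated molecules. For the two sides it has a reaction energy of -44.4 kcal/mol at B3LYP/6-31G(d)//B3LYP-D3(BJ)/def2-SVP in the gas phase, in electronic energy, between the separate, relaxed molecules of the two sides. Set against the geometry's own level, from B3LYP-D3(BJ)/def2-SVP to B3LYP/6-31G(d)//B3LYP-D3(BJ)/def2-SVP the barrier, counted from the separated molecules, rises by 6.7 kcal/mol; both barriers are in electronic energy in the gas phase.

The next question concerns another functional on that basis set, M06-2X/6-31G(d). Its single point comes to an 8.4 kcal/mol barrier at M06-2X/6-31G(d)//B3LYP-D3(BJ)/def2-SVP in the gas phase, in electronic energy, above the separated molecules. The step's two sides are then separated by a reaction energy of -59.8 kcal/mol at M06-2X/6-31G(d)//B3LYP-D3(BJ)/def2-SVP in the gas phase, in electronic energy, between the separate, relaxed molecules of the two sides. From B3LYP-D3(BJ)/def2-SVP to M06-2X/6-31G(d)//B3LYP-D3(BJ)/def2-SVP the barrier, counted from the separated molecules, rises by 3.8 kcal/mol; both barriers are in electronic energy in the gas phase.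

And with the basis set changed, at M06-2X/def2-TZVP? The saddle point now stands at a 12.9 kcal/mol barrier at M06-2X/def2-TZVP//B3LYP-D3(BJ)/def2-SVP in the gas phase, in electronic energy, above the separated molecules. The step has a reaction energy of -51.7 kcal/mol at M06-2X/def2-TZVP//B3LYP-D3(BJ)/def2-SVP in the gas phase, in electronic energy, between the separate, relaxed molecules of the two sides. From B3LYP-D3(BJ)/def2-SVP to M06-2X/def2-TZVP//B3LYP-D3(BJ)/def2-SVP the barrier, counted from the separated molecules, rises by 8.3 kcal/mol; both barriers are in electronic energy in the gas phase.

What of PBE0-D3(BJ)/def2-TZVP? Here the structures give an 8.0 kcal/mol barrier at PBE0-D3(BJ)/def2-TZVP//B3LYP-D3(BJ)/def2-SVP in the gas phase, in electronic energy, above the separated molecules. Alongside it stands a reaction energy of -51.8 kcal/mol at PBE0-D3(BJ)/def2-TZVP//B3LYP-D3(BJ)/def2-SVP in the gas phase, in electronic energy, between the separate, relaxed molecules of the two sides. From B3LYP-D3(BJ)/def2-SVP to PBE0-D3(BJ)/def2-TZVP//B3LYP-D3(BJ)/def2-SVP the barrier, counted from the separated molecules, rises by 3.4 kcal/mol; both barriers are in electronic energy in the gas phase.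

One level remains, ωB97X-D/def2-SVP. Its single point shows a 9.6 kcal/mol barrier at ωB97X-D/def2-SVP//B3LYP-D3(BJ)/def2-SVP in the gas phase, in electronic energy, above the separated molecules. For the two sides it shows a reaction energy of -54.2 kcal/mol at ωB97X-D/def2-SVP//B3LYP-D3(BJ)/def2-SVP in the gas phase, in electronic energy, between the separate, relaxed molecules of the two sides. From B3LYP-D3(BJ)/def2-SVP to ωB97X-D/def2-SVP//B3LYP-D3(BJ)/def2-SVP the barrier, counted from the separated molecules, rises by 5.0 kcal/mol; both barriers are in electronic energy in the gas phase.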